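The case under discussion is drawn as `C/[N:3]=[N+:4](\C)[N-:2]C.C/[CH:7]=[CH:8]\C>>C[N:3]1[N:4](C)[N:2](C)[C@@H:8](C)[C@H:7]1C`, and the drawing shows a methyl group on every reacting atom. As drawn, from left to right, this step is a 1,3-dipolar cycloaddition of an azimine to an alkene. On the left stands the azimine `C/[N:3]=[N+:4](\C)[N-:2]C`, an open chain of three nitrogens: N3 carries a methyl group and is double-bonded to N4, N4 carries a methyl group and the formal positive charge, and N2 carries a methyl group and the formal negative charge. Beside it stands the alkene `C/[CH:7]=[CH:8]\C`, in which C7 and C8 are joined by the double bond, each carries one methyl group and one hydrogen, and the two methyl groups are drawn cis. On the right stands the product `C[N:3]1[N:4](C)[N:2](C)[C@@H:8](C)[C@H:7]1C`, an uncharged saturated ring of five atoms, in which the three nitrogens lie in a row and C7 and C8 close the ring. Two bonds are new on this side, N3-C7 and N2-C8. No bond is gone from the drawing, but N3-N4 drops to a single bond, and C7-C8 drops to a single bond. C7 and C8 are now stereocentres, each bearing a ring nitrogen, a ring carbon, a methyl group and a hydrogen.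

A reaction energy is the difference between the separate, relaxed molecules of the two sides; one set of geometries, optimised at B3LYP-D3(BJ)/def2-SVP, serves both levels; all energies are electronic energies in the gas phase. For this step the calculation gives a reaction energy of -31.0 kcal/mol at B3LYP-D3(BJ)/def2-SVP and of -34.8 kcal/mol at ωB97M-V/def2-TZVP, a shift of -3.8 kcal/mol. For this class (232 counted steps), the median shift is -1.5 kcal/mol, with eight of ten between -2.9 kcal/mol and -0.2 kcal/mol; this step is among those counted and lies under that span. For a further step in this class, its reaction energy at B3LYP-D3(BJ)/def2-SVP less 1.5 kcal/mol stands for the one at ωB97M-V/def2-TZVP, with a margin of 1.4 kcal/mol, as far as that span reaches from the median; such a margin covers the move from one level to the other and says nothing of the error left at the second. Applied to this step, the rule turns -31.0 kcal/mol into -32.5 kcal/mol (less 1.5 kcal/mol); the calculation at ωB97M-V/def2-TZVP has -34.8 kcal/mol, 2.3 kcal/mol away, outside the margin.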